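`C[C:4]1(C)[CH:6]=[C:8](c2cc(F)cc(F)c2)[CH:5]=[CH:9][S:1]1>>C[C:4](C)=[CH:6]/[C:8](c1cc(F)cc(F)c1)=[CH:5]\[CH:9]=[S:1]`

`C[C:4]1(C)[CH:6]=[C:8](c2ccccc2)[CH:5]=[CH:9][S:1]1>>C[C:4](C)=[CH:6]/[C:8](c1ccccc1)=[CH:5]\[CH:9]=[S:1]`

Read from left to right, both reactions drawn here are of one class: each is a six-electron ring opening of a 2H-thiopyran, in which the bond from sulfur to the saturated ring carbon breaks, to an open-chain thiocarbonyl compound with a cis middle double bond.

The single change between the two structures is the group on C8: a 3,5-difluorophenyl group in the 3,5-difluorophenyl member, a phenyl group in the phenyl member. The two fluorine atoms of the 3,5-difluorophenyl member stand meta to the bond that joins the benzene ring to C8, at positions where the phenyl member carries hydrogen. The rest of the two structures is identical. Each reactant is a six-membered ring, read around as S1, C4, C6, C8, C5, C9 and back to S1. C4 is the saturated ring carbon and bears two methyl groups. A double bond joins C6 to C8, and another joins C5 to C9. In both members one bond breaks, S1-C4, and no bond forms. S1-C9 rises to a double bond. C4-C6 rises to a double bond. C8-C5 rises to a double bond. C6-C8 drops to a single bond. C5-C9 drops to a single bond. The changed group sits on neither end of the breaking bond: C8 lies across the ring from S1, and C6 stands between C8 and C4. C8 keeps the same three neighbours from reactant to product. Each product is an open chain, with S1 as the thiocarbonyl sulfur on C9 at one end and C4 with its two methyl groups at the other.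

Every barrier below is computed at B3LYP-D3(BJ)/def2-SVP in the gas phase; the zero of both barriers is the reactant at its lowest located minimum; no lower barrier is named where the two lie within 1.0 kcal/mol; both kinds of energy rest on the geometries computed at B3LYP-D3(BJ)/def2-SVP, and the harmonic frequencies are computed there too; a free energy here means 298.15 K and an ideal gas at 1 atm for every molecule.

In electronic energy the calculation gives 21.6 kcal/mol for the 3,5-difluorophenyl member and 23.4 kcal/mol for the phenyl member: the 3,5-difluorophenyl member has the lower one, by 1.8 kcal/mol.

For the 3,5-difluorophenyl member the barrier in free energy is 20.1 kcal/mol, for the phenyl member it is 21.8 kcal/mol: the two lie 1.7 kcal/mol apart, and the 3,5-difluorophenyl member has the lower barrier.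

With the change of the kind of energy the 3,5-difluorophenyl member's barrier moves by -1.5 kcal/mol and the phenyl member's by -1.6 kcal/mol; with its sign, as the phenyl member's barrier less the 3,5-difluorophenyl member's, the gap reads +1.8 kcal/mol and then +1.7 kcal/mol: a move of 0.1 kcal/mol.

Taking the counted pairs of the class together, 263 pairs of 242 reactions, by size, the median move is 1.6 kcal/mol for a barrier and 0.2 kcal/mol for a gap, and eight gaps of ten move by 0.7 kcal/mol or less; the order that is called in electronic energy, in 160 pairs, stands in free energy in 150, is turned round in none and is too close to call in 10; this pair is one of those counted.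

Where a further pair of the class comes in, the gap in free energy is estimated as the gap in electronic energy, plus or minus 0.7 kcal/mol in eight cases of ten; against a gap's 0.2 kcal/mol, a barrier's own median move is 1.6 kcal/mol: twice as much or more; how true the harmonic treatment is lies outside these numbers.

For this pair the gap's move is 0.1 kcal/mol: within the 0.7 kcal/mol of eight in ten; the order of the two holds, with the 3,5-difluorophenyl member the lower in electronic energy as in free energy.

How often such an estimate holds was counted on some computed cases of the class; for further cases it may hold less often.

Outside that comparison, on the same geometries, the more reliable ωB97M-V/def2-TZVP gives electronic barriers of 30.2 kcal/mol for the 3,5-difluorophenyl member and 31.8 kcal/mol for the phenyl member.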